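The bonds that have to be made in `CC[N:2]=[N+:3]=[N-:5].COC(=O)OC[C:4]#[CH:9]>>CC[n:2]1[n:3][n:5][cH:9][c:4]1COC(=O)OC` are N2-C4 and N5-C9, and no atom leaves either molecule. As drawn, from left to right, this step is a 1,3-dipolar cycloaddition of an azide to an alkyne.

The left side holds two separate molecules. The azide `CC[N:2]=[N+:3]=[N-:5]` is an unbranched chain of three nitrogens, N2, N3 and N5, in which N3 carries a formal positive charge and N5 a formal negative charge, while N2 bears an ethyl group. The alkyne `[CH:9]#[C:4]COC(=O)OC` has its triple bond between C4 and C9. C9 is the terminal carbon and bears one hydrogen. C4 bears a methylene group, whose oxygen links it to a methyl carbonate group. The right side holds one molecule, the triazole `CC[n:2]1[n:3][n:5][cH:9][c:4]1COC(=O)OC`, which carries no formal charge. In it, N2-C4 and N5-C9 close a five-membered ring of three nitrogens and two carbons. N2-C4 joins the nitrogen bearing the ethyl group to the carbon bearing the methylene group, and these two substituents stand on neighbouring ring atoms. N5-C9 joins a nitrogen with no substituent to the ring carbon bearing the hydrogen. C4-C9, the triple bond of the alkyne, is a ring bond on the product side.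

Electronic energies in the gas phase are used throughout; reaction energies are differences between the separate, relaxed molecules of the two sides; the geometries come from B3LYP-D3(BJ)/def2-SVP and stay the same at both levels. This step's reaction energy is -79.4 kcal/mol at B3LYP-D3(BJ)/def2-SVP and -70.2 kcal/mol at B3LYP-D3(BJ)/def2-TZVP, a shift of +9.2 kcal/mol. For this class (427 counted steps), the median shift is +8.2 kcal/mol and eight of ten fall between +7.1 kcal/mol and +9.3 kcal/mol; this step, one of those counted, lies inside that span. On a further step of the class, the reaction energy at B3LYP-D3(BJ)/def2-TZVP is estimated as the one at B3LYP-D3(BJ)/def2-SVP plus 8.2 kcal/mol, allowing 1.1 kcal/mol (how far that span reaches from its median); it is the shift's spread that the margin measures: how near either level comes to the true value is another matter. On this step: -79.4 kcal/mol plus 8.2 kcal/mol gives -71.2 kcal/mol, where B3LYP-D3(BJ)/def2-TZVP gives -70.2 kcal/mol; the two values lie 1.0 kcal/mol apart, inside the margin.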